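Start with the drawing and with what sits on the atoms that react: `O=C(C(F)(F)F)[C:8]#[N+:9][S-:7].CC[C:3](C1CC1)=[O:2]>>CC[C@:3]1(C2CC2)[S:7][N:9]=[C:8](C(=O)C(F)(F)F)[O:2]1`. As drawn, from left to right, this step is a 1,3-dipolar cycloaddition of a nitrile sulfide to a carbonyl group. The nitrile sulfide `O=C([C:8]#[N+:9][S-:7])C(F)(F)F` holds its reacting atoms in a chain of three: C8 is joined to N9 by a triple bond, and N9 is joined to S7 by a single bond. N9 bears the formal positive charge, and S7, at the end of the chain, bears the formal negative charge. C8 carries a trifluoroacetyl group: a carbonyl carbon sits directly on C8, and that carbon carries the trifluoromethyl group. The other molecule, `CC[C:3](=[O:2])C1CC1`, is a ketone. Its carbonyl carbon C3 is double-bonded to O2 and carries an ethyl group and a cyclopropyl group, a three-membered ring joined to C3 through one of its carbons. Two bonds form: C8-O2 joins the ketone oxygen to the carbon of the nitrile sulfide, and S7-C3 joins the sulfur end to the ketone carbon. O2-C3 drops to a single bond. C8-N9 is drawn as a triple bond on the left of the arrow and as a double bond on the right. The product `CC[C@@:3]1(C2CC2)[O:2][C:8](C(=O)C(F)(F)F)=[N:9][S:7]1` bears no formal charges, and C3, O2, C8, N9 and S7 make up its five-membered ring. In that ring C3 holds four different groups, the ethyl group, the cyclopropyl group, O2 and S7, and the drawing gives it one definite configuration. Barriers are told in electronic energy, at B3LYP-D3(BJ)/def2-SVP; every structure stays as optimised in the gas phase; a solvent model changes the energy alone; as its zero a barrier has the separated molecules. The barrier of this step is 2.6 kcal/mol in the gas phase, 3.6 kcal/mol in a conductor-like polarizable continuum model of toluene: a change of +1.0 kcal/mol. Taking the 52 counted steps of the class together, this change of medium moves the barrier by +1.9 kcal/mol in the median; +1.2 kcal/mol to +2.7 kcal/mol covers eight of ten steps; this step belongs to those counted and lies below that span. Should a further step of the class come up, add 1.9 kcal/mol to the value in the gas phase, and the result estimates that step's barrier in the conductor-like model of toluene; the margin on that is 0.8 kcal/mol, the span's greatest distance from the median; the margin takes up the spread of the shift: how near a continuum model comes to a real solvent is another matter. This step's barrier by the rule is 2.6 kcal/mol plus 1.9 kcal/mol, which is 4.5 kcal/mol; computed in the conductor-like model of toluene, the barrier is 3.6 kcal/mol; the gap, 0.9 kcal/mol, lies outside the margin; without the 1.9 kcal/mol of the rule the gap is 1.0 kcal/mol.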